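How high is the barrier of this step, and how far does the number depend on what is counted and from where?

In the diene `[CH2:3]=[C:6](C)[C:7](=[CH2:9])Cl`, C6 carries a methyl group and C7 carries a chlorine, while C3 and C9 are bare methylene ends. In the aldehyde `[O:8]=[CH:4]c1ncco1`, the carbonyl carbon C4 bears an oxazole ring. The reaction as drawn is `C[C:6](=[CH2:3])[C:7](Cl)=[CH2:9].c1coc([CH:4]=[O:8])n1>>C[C:6]1=[C:7](Cl)[CH2:9][C@@H:4](c2ncco2)[O:8][CH2:3]1`. The step drawn here, read from left to right, is a hetero-Diels-Alder reaction of a diene with a heterodienophile. Two bonds form, C9-C4 and C3-O8, and the product `C[C:6]1=[C:7](Cl)[CH2:9][C@@H:4](c2ncco2)[O:8][CH2:3]1` has a six-membered ring. C4-O8, C6-C3 and C9-C7 each drop to a single bond, and C7-C6 rises to a double bond.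

The forecaster reasoned that the carbon-oxygen pi bond of the aldehyde was strong. It reasoned that the diene would have to reach its s-cis conformation. It expected the two internal substituents to disfavour that conformation. It concluded that the reaction would be sluggish. The forecaster expected the reaction to give up energy, since two sigma bonds would replace a carbon-oxygen pi bond and a carbon-carbon pi bond. It thought that the strong carbonyl pi bond would keep the release below that of an all-carbon counterpart.

What follows is electronic energy at ωB97M-V/def2-TZVP on geometries from B3LYP-D3(BJ)/def2-SVP in the gas phase, with each barrier counted from the separated molecules, wherever nothing else is named. At the transition state the reacting atoms form a ring of six atoms, in an endo arrangement. The climb to that saddle point comes out as a 21.1 kcal/mol barrier in electronic energy above the separated molecules at ωB97M-V/def2-TZVP//B3LYP-D3(BJ)/def2-SVP in the gas phase. The blind forecast of 27.0 kcal/mol for the barrier in electronic energy above the separated molecules at ωB97M-V/def2-TZVP//B3LYP-D3(BJ)/def2-SVP in the gas phase turned out 5.9 kcal/mol too high.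

The kind of energy comes next. Adding zero-point energy gives a 22.5 kcal/mol barrier in electronic energy with zero-point energy above the separated molecules at ωB97M-V/def2-TZVP//B3LYP-D3(BJ)/def2-SVP in the gas phase. The enthalpy of activation is the heat content of the transition state minus that of the reactants, with zero-point and thermal energy added to the electronic energy. For this step the calculation has a 21.9 kcal/mol barrier in enthalpy above the separated molecules at ωB97M-V/def2-TZVP//B3LYP-D3(BJ)/def2-SVP in the gas phase. The move to free energy brings a 35.8 kcal/mol barrier in free energy (harmonic, 1 atm) above the separated molecules at ωB97M-V/def2-TZVP//B3LYP-D3(BJ)/def2-SVP in the gas phase. With the low modes treated after Grimme, the value is a 36.4 kcal/mol barrier in free energy (low modes after Grimme, 1 atm) above the separated molecules at ωB97M-V/def2-TZVP//B3LYP-D3(BJ)/def2-SVP in the gas phase. The standard state is the final choice, and it yields a 33.9 kcal/mol barrier in free energy (harmonic, 1 M) above the separated molecules at ωB97M-V/def2-TZVP//B3LYP-D3(BJ)/def2-SVP in the gas phase. The same choice with the Grimme treatment yields a 34.5 kcal/mol barrier in free energy (low modes after Grimme, 1 M) above the separated molecules at ωB97M-V/def2-TZVP//B3LYP-D3(BJ)/def2-SVP in the gas phase.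

The count can also start from the complex of the two molecules, the minimum at the reactant end of the path. From there the climb is a 24.9 kcal/mol barrier in electronic energy above the complex of the two partners at ωB97M-V/def2-TZVP//B3LYP-D3(BJ)/def2-SVP in the gas phase. With the same zero, the free-energy value is a 30.3 kcal/mol barrier in free energy (harmonic, 1 M) above the complex of the two partners at ωB97M-V/def2-TZVP//B3LYP-D3(BJ)/def2-SVP in the gas phase. The two zeros can also be set side by side directly. Counted from the complex of the two partners the barrier in electronic energy at B3LYP-D3(BJ)/def2-SVP in the gas phase is 6.6 kcal/mol higher than counted from the separated molecules. One caution: in a basis of this size each partner borrows the other's basis functions once the two are close, which lowers the complex and the transition state by a few kcal/mol against the separated molecules (basis-set superposition).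

The step leads on to the product. The path has a reaction energy that comes to -22.8 kcal/mol in electronic energy between the minima at the two ends of the path at B3LYP-D3(BJ)/def2-SVP in the gas phase. The refined energies give a reaction energy that comes to -26.8 kcal/mol in electronic energy between the minima at the two ends of the path at ωB97M-V/def2-TZVP//B3LYP-D3(BJ)/def2-SVP in the gas phase. The separated species give a reaction energy that comes to -30.6 kcal/mol in electronic energy between the separate, relaxed molecules of the two sides at ωB97M-V/def2-TZVP//B3LYP-D3(BJ)/def2-SVP in the gas phase. The blind forecast of -16.0 kcal/mol for the reaction energy in electronic energy between the separate, relaxed molecules of the two sides at ωB97M-V/def2-TZVP//B3LYP-D3(BJ)/def2-SVP in the gas phase turned out 14.6 kcal/mol too high.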